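`[CH:1]1=[CH:3][CH2:7][S:6][CH:8]=[CH:4]1>>[CH:1](/[CH:3]=[CH2:7])=[CH:4]/[CH:8]=[S:6]`

`FC(F)(F)c1cccc([C:1]2=[CH:3][CH2:7][S:6][CH:8]=[CH:4]2)c1>>FC(F)(F)c1cccc(/[C:1]([CH:3]=[CH2:7])=[CH:4]/[CH:8]=[S:6])c1`

One class holds both reactions shown: taken from left to right as drawn, either one is a six-electron ring opening of a 2H-thiopyran, in which the bond from sulfur to the saturated ring carbon breaks, to an open-chain thiocarbonyl compound with a cis middle double bond.

The single change between the two structures is what stands on C1: a hydrogen atom in the hydrogen member, and in the 3-(trifluoromethyl)phenyl member a benzene ring joined to C1 through one of its carbons, with the trifluoromethyl group in the meta position to that link. Each left-hand side is a six-membered ring with one sulfur atom in it. Its atoms run C1, C3, C7, S6, C8, C4 and back to C1, with C7 as the methylene carbon; C3-C1 and C4-C8 are its double bonds. Each right-hand side is an open chain in the sequence C7, C3, C1, C4, C8, S6, with a methylene end at C7 and a thiocarbonyl end at S6. For both members the changes are the same. The S6-C7 bond is lost. C7-C3, C1-C4 and S6-C8 each rise to a double bond. C3-C1 and C4-C8 each drop to a single bond. On each side the changed group stands directly on C1, which is one end of C3-C1 and of C1-C4, two bonds from C7 and three bonds from S6.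

Structures are not part of the comparison: reactants and products are those of B3LYP-D3(BJ)/def2-SVP, and so are the harmonic frequencies; what is compared throughout is the reaction energy at B3LYP-D3(BJ)/def2-SVP in the gas phase; a reaction energy is, for both members, the difference between the reactant and the product, each at its lowest located minimum, left-hand side subtracted from right-hand side; two reaction energies within 1.0 kcal/mol of each other are too close to call; otherwise the more negative one is named as the lower; each free energy is that of ideal gases at 1 atm and 298.15 K.

For the reaction energy in electronic energy the calculation returns 12.9 kcal/mol for the hydrogen member and 14.8 kcal/mol for the 3-(trifluoromethyl)phenyl member: a difference of 1.9 kcal/mol, and the hydrogen member lies lower.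

The hydrogen member's reaction energy in free energy amounts to 10.7 kcal/mol, the 3-(trifluoromethyl)phenyl member's to 12.4 kcal/mol: the hydrogen member is lower in reaction energy by 1.7 kcal/mol.

Subtracting the hydrogen member's reaction energy from the 3-(trifluoromethyl)phenyl member's gives the energy of a formal exchange: the 3-(trifluoromethyl)phenyl member's reaction forwards, the hydrogen member's backwards.

As the kind of energy changes, the hydrogen member's reaction energy shifts by -2.2 kcal/mol, the 3-(trifluoromethyl)phenyl member's by -2.4 kcal/mol; that takes the difference from +1.9 kcal/mol to +1.7 kcal/mol: a change of 0.2 kcal/mol.

Within the class (222 counted pairs from 205 reactions), the median shift of a reaction energy is 2.8 kcal/mol in size, the median change of a difference 0.3 kcal/mol; eight in ten differences change by 0.6 kcal/mol or less; of 181 pairs with a lower member in electronic energy, that member is still the lower in free energy in 171, the other one in none, and the call is too close in 10; this pair is one of the pairs counted for the class.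

Looking ahead to the next pair of this class, estimate the difference in free energy by the one in electronic energy; eight times out of ten the two lie within 0.6 kcal/mol; the ranking is kept in 171 of 181 ranked pairs; a difference changes by 0.3 kcal/mol in the median, a reaction energy on its own shifts by 2.8 kcal/mol: at least twice as much; the accuracy of the harmonic treatment is not what these counts test.

For this pair the rule is off by 0.2 kcal/mol, a miss within the 0.6 kcal/mol that covers eight pairs in ten; and the hydrogen member keeps the lower reaction energy from electronic energy to free energy.

How often such an estimate holds was counted on some computed cases of the class; for further cases it may hold less often.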